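Start with what sits on the reacting atoms in `C[CH:8]=[N+:9]=[N-:3].C[C:6](C)=[N:1]C(F)(F)F>>C[C@H:8]1[N:9]=[N:3][N:1](C(F)(F)F)[C:6]1(C)C`. In the diazo compound, C8 carries a methyl group and one hydrogen and is drawn with a double bond to N9. N9 is the middle atom of the chain and bears the formal positive charge. N3, at the end of that chain, bears the formal negative charge and no other group. In the imine, C6 carries two methyl groups and no hydrogen, N1 carries a trifluoromethyl group, and a double bond joins C6 to N1. As drawn, from left to right, this step is a 1,3-dipolar cycloaddition of a diazo compound to an imine.

Two bonds form. C8-C6 joins the carbon of the diazo compound to the imine carbon, the one with the two methyl groups. N3-N1 joins the end nitrogen of the diazo compound to the imine nitrogen, the one with the trifluoromethyl group. C8-N9 drops to a single bond, and C6-N1 drops to a single bond. N9-N3 is drawn as a double bond on both sides of the arrow. No atom leaves: every atom of both molecules stands in the product, and the formal charges on N9 and N3 are gone as drawn.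

What is new in the product is a five-membered ring of C8, N9, N3, N1 and C6, closed by a carbon-carbon bond and a nitrogen-nitrogen bond. C8 keeps its methyl group and hydrogen and is now a drawn stereocentre. C6 is a ring carbon that keeps its two methyl groups. N1 bears the trifluoromethyl group and has three single bonds.

Counted from the separated molecules: electronic energies, gas phase, geometries from B3LYP-D3(BJ)/def2-SVP throughout. This step's barrier reads 9.9 kcal/mol at B3LYP-D3(BJ)/def2-SVP and 13.5 kcal/mol at B3LYP-D3(BJ)/def2-TZVP, a move by +3.6 kcal/mol. The class's own record, 46 steps computed alike: a median move of +3.2 kcal/mol, eight of ten from +2.3 kcal/mol to +4.9 kcal/mol: this step lies inside that span. What to allow for on a next step of this class computed alike: 1.7 kcal/mol around the barrier at B3LYP-D3(BJ)/def2-SVP with the class's median added, as in eight of ten or more of these steps. For this step the sum is 13.1 kcal/mol and the barrier at B3LYP-D3(BJ)/def2-TZVP 13.5 kcal/mol: 0.4 kcal/mol apart, within the allowance; taken as it is, the barrier at B3LYP-D3(BJ)/def2-SVP misses that at B3LYP-D3(BJ)/def2-TZVP by 3.6 kcal/mol; this step is itself among the 46 steps counted.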